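The forecaster saw two drawn molecules, `O=[CH:8]O` and `C[C:4](N)=[O:2]`, the single product `C[CH:4](N)[O:2][C:8](=O)O`, and the list of bonds that change. It saw no geometry and no energy from any calculation.

What the drawings show is plain enough. H8 sits on C8 in the first reactant, and in the product it sits on C4. C8-H8 breaks, C4-H8 forms, and O2-C8 forms as a new bond. C4-O2 drops to a single bond. The four reacting atoms, C4, O2, C8 and H8, make a ring of four at the saddle point.

From there the forecaster reasoned toward a barrier. It argued that the amino group on C4 would feed electron density into the carbon-oxygen double bond and make C4 a poor place to deliver a hydrogen. It thought the hydrogen on C8 should be reluctant to leave with its electrons, given the two oxygens on that carbon. The forecaster judged that a tight four-membered ring would add a further cost, and it expected a barrier to suit. On the look of the transition state, the forecaster pictured the hydrogen roughly between its two carbons and the oxygen-carbon contact as still long, and it expected a central transition state. For the lengths, it expected C8-H8 to be stretched beyond an ordinary bond to hydrogen, and it expected O2-C8 to be committed but short of a covalent bond.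

Now the geometry that the calculation gives. The saddle point shows lengths of 1.58 Å for C4-H8 and 1.54 Å for O2-C8 and 1.30 Å for C8-H8 at the transition state. A word on the bookkeeping for the bonds: the bond orders are of Wiberg's kind, in the IAO basis and the charges are IAO charges, at B3LYP-D3(BJ)/def2-SVP on the data set's geometries. The ring at the saddle point has a C8-H8 bond order of 0.52 at the transition state and a C4-O2 bond order of 1.06. On the two new bonds: the bond order of O2-C8 at the transition state, 0.68, is larger than that of C4-H8, 0.28. On how far each has come: O2-C8 stands at 61% of its change in bond order at the transition state, and C8-H8 stands at 42% of its change in bond order. For the hydrogen's new bond, C4-H8 stands at 31% of its change in bond order. Over the set, the three forming and breaking bonds have made 45% of their change in bond order on average. The calculation also gives a synchronicity of 0.81 at the transition state. The migrating hydrogen carries a charge of -0.01 e on H8 at the transition state, and its two carbon neighbours carry a charge of 0.54 e on C8 and a charge of 0.42 e on C4.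

Next the energies, and the convention comes with them: what follows is electronic energy at B3LYP-D3/TZVP in the gas phase wherever nothing else is named, with each barrier counted from the separate reactants, each as the data set optimised it on its own. The RGD1 data set reports no path followed from this saddle point at a DFT level; it assigned the saddle point to this reaction with a trained classifier; the energies, at B3LYP-D3/TZVP, are the set's own, and the bond orders and charges are ours, at B3LYP-D3(BJ)/def2-SVP on the set's geometries. For the forward step the calculation gives a barrier of 60.8 kcal/mol in electronic energy at B3LYP-D3/TZVP in the gas phase (above the separate reactants, each as the data set optimised it on its own). For the balance between the two sides it gives a reaction energy of -8.5 kcal/mol in electronic energy at B3LYP-D3/TZVP in the gas phase (between the molecules of the two sides, each as the data set optimised it on its own). For the way back it gives a reverse barrier in electronic energy at B3LYP-D3/TZVP in the gas phase (above the product as the data set optimised it on its own) that comes to 69.3 kcal/mol.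

That leaves the four items to be set against these results, one at a time. On the breaking bond to hydrogen: the blind forecast of 1.35 Å for C8-H8 at the transition state was 0.05 Å too long, which counts as a hit. On the new oxygen-carbon bond: the forecast of 1.95 Å for O2-C8 was 0.41 Å too long. On the position of the saddle point: the blind forecast that the transition state would be central holds: this is a central transition state. On the height of the climb: the blind forecast of 48.0 kcal/mol for the barrier in electronic energy at B3LYP-D3/TZVP in the gas phase (above the separate reactants, each as the data set optimised it on its own) was 12.8 kcal/mol too low.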